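`C/[C:9](C1CC1)=[S+:8]\[O-:1].C[C:4]#[C:6]Br`

Study notes, for later. Five atoms form the ring in which the bonds change: C9, S8, O1, C4 and C6. As drawn, the reaction is `C/[C:9](C1CC1)=[S+:8]\[O-:1].C[C:4]#[C:6]Br>>C[C@:9]1(C2CC2)[S:8][O:1][C:4](C)=[C:6]1Br`. As drawn, from left to right, this step is a 1,3-dipolar cycloaddition of a sulfine (a thiocarbonyl oxide) to an alkyne.

Start with the left side. In the sulfine `C/[C:9](=[S+:8]\[O-:1])C1CC1`, C9 carries a methyl group and a cyclopropyl ring and is double-bonded to S8. S8 carries the formal positive charge, and O1, joined to S8 by a single bond, carries the formal negative charge. In the alkyne `C[C:4]#[C:6]Br`, C4 bears a methyl group, C6 bears the bromine, and a triple bond joins C4 and C6.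

Now the right side, `C[C:4]1=[C:6](Br)[C@@:9](C)(C2CC2)[S:8][O:1]1`. Two bonds form: C9-C6 and O1-C4. S8 and O1 are already bonded in the sulfine, so a ring closes. C9-S8 drops to a single bond. C6-C4 drops to a double bond. The formal charges are gone from the drawing. C9 now has four different neighbours, namely the methyl group, the cyclopropyl ring, S8 and C6, and the product is drawn with one configuration there. The methyl group stays on C4, and the bromine stays on C6.

Next, the conventions for everything below. The level is B3LYP-D3(BJ)/def2-SVP in the gas phase and the energies are given in electronic energy, unless something else is named; a barrier is counted from the complex of the two partners. The charges are IAO charges and the bond orders are of Wiberg's kind, in the IAO basis.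

Where does the transition state lie? The transition state comes at 36% of the stretch of the path in which the bonds change, and judged by how far the bond changes have come, the transition state is early. The pairs to watch are C9 with C6 and O1 with C4: at 36% of the stretch of the path in which the bonds change the electronic energy at B3LYP-D3(BJ)/def2-SVP in the gas phase is 21.6 kcal/mol above the complex of the two partners, with C9-C6 at 2.33 Å (bond order 0.28), O1-C4 at 2.16 Å (0.27).

How high is the barrier? The step has a barrier of 21.6 kcal/mol in electronic energy above the complex of the two partners at B3LYP-D3(BJ)/def2-SVP in the gas phase. Beside it stands a barrier of 27.9 kcal/mol in electronic energy above the complex of the two partners at ωB97M-V/def2-TZVP//B3LYP-D3(BJ)/def2-SVP in the gas phase.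

Along the path the bonds change in one stage.

How far have C9-C6 and O1-C4 come further along the path? At 98% of the stretch of the path in which the bonds change the electronic energy at B3LYP-D3(BJ)/def2-SVP in the gas phase is 34.6 kcal/mol below the complex of the two partners, with C9-C6 at 1.64 Å (bond order 0.93), O1-C4 at 1.43 Å (0.99).

The point at 98% of that stretch is not the path's end: its energy stands 21.9 kcal/mol above the minimum at the product end of the path. For the whole step the calculation gives a reaction energy in electronic energy between the minima at the two ends of the path at B3LYP-D3(BJ)/def2-SVP in the gas phase that comes to -56.5 kcal/mol. Oxidised sulfur needs a larger basis than def2-SVP. This step's reaction energy is better taken from ωB97M-V/def2-TZVP, which on the same geometries gives -49.9 kcal/mol.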